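The bonds to make and to break stand in the drawing, so we put it on the board: `FC(F)(F)[C:6]([CH:8]=[CH2:1])=[CH2:2].O=[N+]([O-])[C:7]1=[CH:9]CCC1>>O=[N+]([O-])[C@@:7]12CCC[C@@H:9]1[CH2:2][C:6](C(F)(F)F)=[CH:8][CH2:1]2`. C1-C7 forms, and C2-C9 forms. These are the two new bonds. On the side of `[CH2:1]=[CH:8][C:6](=[CH2:2])C(F)(F)F`, C1-C8 drops to a single bond, C6-C2 drops to a single bond, and C8-C6 rises to a double bond. On the side of `O=[N+]([O-])[C:7]1=[CH:9]CCC1`, C7-C9 drops to a single bond.

Let us read the atoms. C1 and C2 are the two methylene ends of `[CH2:1]=[CH:8][C:6](=[CH2:2])C(F)(F)F`, C6 carries the trifluoromethyl group, and C7 carries the nitro group on a five-membered ring. C1 is joined to C7 and C2 to C9, so a six-membered ring closes, and in `O=[N+]([O-])[C@:7]12[CH2:1][CH:8]=[C:6](C(F)(F)F)[CH2:2][C@H:9]1CCC2` it is fused to the five-membered ring at C7 and C9.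

As drawn, from left to right, this step is a Diels-Alder reaction. The ring that holds the reacting double bond sits under the diene's two inner atoms, and the group on that ring's reacting carbon points away from them.

Now to what we came to the board to ask. What does the phrase "the barrier" mean for this one saddle point? How high is it, and from which zero do we count? Does the number move when we keep the structures and change the method?

We fix our terms: here the level is ωB97M-V/def2-TZVP//B3LYP-D3(BJ)/def2-SVP in the gas phase, energies are told in electronic energy and a barrier is measured from the separated molecules, save where something else is named. The saddle point of our step carries a 15.0 kcal/mol barrier at ωB97M-V/def2-TZVP//B3LYP-D3(BJ)/def2-SVP in the gas phase, in electronic energy, above the separated molecules.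

That is one number for one saddle point, and the board has room for others beside it. Level after level on the same structures (the saddle point and the minima on both sides, from B3LYP-D3(BJ)/def2-SVP), the barrier in electronic energy above the separated molecules in the gas phase reads 6.7 kcal/mol at B3LYP-D3(BJ)/def2-SVP, 9.4 kcal/mol at M06-2X/6-31G(d), 10.1 kcal/mol at PBE0-D3(BJ)/def2-TZVP, 15.9 kcal/mol at ωB97X-D/def2-TZVP and 15.0 kcal/mol at ωB97M-V/def2-TZVP.

Each of these can be set against the entry from the level that made the geometry. Going from B3LYP-D3(BJ)/def2-SVP to M06-2X/6-31G(d)//B3LYP-D3(BJ)/def2-SVP, in electronic energy in the gas phase, raises the barrier, counted from the separated molecules, by 2.7 kcal/mol. Beside that, going from B3LYP-D3(BJ)/def2-SVP to PBE0-D3(BJ)/def2-TZVP//B3LYP-D3(BJ)/def2-SVP, in electronic energy in the gas phase, raises the barrier, counted from the separated molecules, by 3.4 kcal/mol. And going from B3LYP-D3(BJ)/def2-SVP to ωB97X-D/def2-TZVP//B3LYP-D3(BJ)/def2-SVP, in electronic energy in the gas phase, raises the barrier, counted from the separated molecules, by 9.2 kcal/mol.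

We leave those entries side by side and ask where the step leads. The step ends at a -39.9 kcal/mol reaction energy at B3LYP-D3(BJ)/def2-SVP in the gas phase, in electronic energy, between the minima at the two ends of the path. The same path ends at a -42.8 kcal/mol reaction energy at ωB97M-V/def2-TZVP//B3LYP-D3(BJ)/def2-SVP in the gas phase, in electronic energy, between the minima at the two ends of the path.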